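In `CO/[CH:8]=[CH:7]/[CH:6]=[CH2:1].C[C:9](c1ccccc1)=[S:4]>>CO[C@H:8]1[CH:7]=[CH:6][CH2:1][C@:9](C)(c2ccccc2)[S:4]1`, two bonds have to be made, C1-C9 and C8-S4. C9-S4 drops to a single bond, C1-C6 drops to a single bond, C7-C8 drops to a single bond, and C6-C7 rises to a double bond. The ring that results holds C8, C7, C6, C1, C9 and S4, six atoms, with the methoxy group on C8 and the methyl and phenyl groups on C9. The step drawn here, read from left to right, is a hetero-Diels-Alder reaction of a diene with a thiocarbonyl compound. The saddle point in the calculation is exo, with the phenyl group as the reference group, and its reacting atoms form a ring of six atoms.

What has to be known before anyone quotes "the barrier" of this saddle point? Which energy is meant, counted from which zero, and how high does it stand? Start with the convention: what follows is electronic energy at ωB97M-V/def2-TZVP on geometries from B3LYP-D3(BJ)/def2-SVP in the gas phase, with each barrier counted from the separated molecules, wherever nothing else is named. The calculation places the saddle point behind a 12.2 kcal/mol barrier in electronic energy above the separated molecules at ωB97M-V/def2-TZVP//B3LYP-D3(BJ)/def2-SVP in the gas phase.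

What does vibration at its lowest level change? The next kind of energy brings a 13.4 kcal/mol barrier in electronic energy with zero-point energy above the separated molecules at ωB97M-V/def2-TZVP//B3LYP-D3(BJ)/def2-SVP in the gas phase. How wide is that shift when both kinds are set side by side? At B3LYP-D3(BJ)/def2-SVP in the gas phase, electronic energy with zero-point energy in place of electronic energy raises the barrier, counted from the separated molecules, by 1.2 kcal/mol. Is enthalpy a different matter? Here the calculation arrives at a 12.9 kcal/mol barrier in enthalpy above the separated molecules at ωB97M-V/def2-TZVP//B3LYP-D3(BJ)/def2-SVP in the gas phase. And the comparison with the electronic value? At B3LYP-D3(BJ)/def2-SVP in the gas phase, enthalpy in place of electronic energy moves the barrier, counted from the separated molecules, by 0.7 kcal/mol: the two values count as about the same.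

Free energy comes in several forms for this saddle point, and each needs its own name. With harmonic vibrations the climb comes out as a 26.7 kcal/mol barrier in free energy (harmonic, 1 atm) above the separated molecules at ωB97M-V/def2-TZVP//B3LYP-D3(BJ)/def2-SVP in the gas phase. What separates that from the electronic value? At B3LYP-D3(BJ)/def2-SVP in the gas phase, free energy (harmonic, 1 atm) in place of electronic energy raises the barrier, counted from the separated molecules, by 14.5 kcal/mol. How much hangs on the low modes? Treated after Grimme, they lead to a 27.5 kcal/mol barrier in free energy (low modes after Grimme, 1 atm) above the separated molecules at ωB97M-V/def2-TZVP//B3LYP-D3(BJ)/def2-SVP in the gas phase. And beside the electronic value? At B3LYP-D3(BJ)/def2-SVP in the gas phase, free energy (low modes after Grimme, 1 atm) in place of electronic energy raises the barrier, counted from the separated molecules, by 15.3 kcal/mol.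

One question remains: which standard state? The standard state of a free energy for dissolved species is the fixed reference concentration at which each species is taken to be present. On that reference the harmonic treatment arrives at a 24.8 kcal/mol barrier in free energy (harmonic, 1 M) above the separated molecules at ωB97M-V/def2-TZVP//B3LYP-D3(BJ)/def2-SVP in the gas phase. The treatment after Grimme arrives at a 25.6 kcal/mol barrier in free energy (low modes after Grimme, 1 M) above the separated molecules at ωB97M-V/def2-TZVP//B3LYP-D3(BJ)/def2-SVP in the gas phase.

Where does the step lead? The calculation also reports a reaction energy that comes to -24.7 kcal/mol in electronic energy between the minima at the two ends of the path at B3LYP-D3(BJ)/def2-SVP in the gas phase. The path ends with a reaction energy that comes to -31.0 kcal/mol in electronic energy between the minima at the two ends of the path at ωB97M-V/def2-TZVP//B3LYP-D3(BJ)/def2-SVP in the gas phase.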